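Start with what you can read off the drawing: `[F:7][C:1][Cl:2].N#CC[SiH3:5]>>N#CC[SiH2:5][C@H:1]([F:7])[Cl:2]`. On the left, C1 carries F7 and Cl2 and has no other neighbour. Si5 carries H5, two further hydrogens and a methylene group, and that methylene group bears the cyano group. Partner A is `[F:7][C:1][Cl:2]`, which bears C1, Cl2 and F7, and partner B is `N#CC[SiH3:5]`, which bears H5 and Si5.

Which bonds have to change? C1-Si5 forms, C1-H5 forms and Si5-H5 breaks. You see one carbon with two neighbours on the left and four on the right, and H5 moves from Si5 to C1.

The step drawn here, read from left to right, is an insertion of a singlet carbene into the Si-H bond of a hydrosilane.

Three questions are now open. How many stages does the path have? How far has each bond come at the saddle point? Which partner gives electrons?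

Take the stages. The path has a single stage.

Now go to the saddle point and ask how long the three bonds are. The optimised structure has 2.15 Å for C1-Si5 and 1.82 Å for C1-H5 and 1.56 Å for Si5-H5 at the transition state. Where did the breaking bond start? The path begins with an Si5-H5 distance of 1.49 Å at the reactant end of the path. And where do the new bonds end up? The other end of the path has a C1-Si5 distance of 1.91 Å at the product end of the path and a C1-H5 distance of 1.10 Å.

How far has each bond come? Charges are IAO charges and bond orders are Wiberg bond orders in the IAO basis, at B3LYP-D3(BJ)/def2-SVP. C1-Si5 stands at 52% of its change in bond order at the transition state, C1-H5 stands at 33% of its change in bond order, and Si5-H5 stands at 35% of its change in bond order. Compare them in pairs. At the transition state, C1-Si5 is further along than C1-H5, and C1-Si5 is further along than Si5-H5 at the transition state. What of the remaining pair? Si5-H5 and C1-H5 are about equally far along at the transition state.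

Where, then, does this point lie between reactant and product? The three forming and breaking bonds have made 40% of their change in bond order on average at the transition state, and the saddle point is early.

Which way does the charge go? Partner B has given up 0.09 e of charge at the transition state, and partner A has taken up 0.09 e of charge at the transition state. And the frontier orbitals of the two partners? The gap from the HOMO of partner A to the LUMO of partner B at B3LYP-D3(BJ)/def2-SVP, 7.9 eV, is larger than the gap from the HOMO of partner B to the LUMO of partner A at B3LYP-D3(BJ)/def2-SVP, 5.6 eV.

Now for the energies. The level is ωB97M-V/def2-TZVP//B3LYP-D3(BJ)/def2-SVP in the gas phase, the energies are given in free energy (harmonic, 1 M) and a barrier is counted from the separated molecules, unless something else is named. What does it cost to bend each partner into shape? The electronic distortion energy of partner A at B3LYP-D3(BJ)/def2-SVP in the gas phase, 0.4 kcal/mol, is smaller than that of partner B, 8.2 kcal/mol. Against that cost stands an electronic interaction energy of -4.5 kcal/mol between the two distorted partners at the transition state at B3LYP-D3(BJ)/def2-SVP in the gas phase.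

How high is the barrier? The calculation gives a barrier that comes to 16.9 kcal/mol in free energy (harmonic, 1 M) above the separated molecules at ωB97M-V/def2-TZVP//B3LYP-D3(BJ)/def2-SVP in the gas phase.

And where does the step end? It closes with a reaction energy of -54.2 kcal/mol in free energy (harmonic, 1 M) between the separate, relaxed molecules of the two sides at ωB97M-V/def2-TZVP//B3LYP-D3(BJ)/def2-SVP in the gas phase.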